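`COC(=O)c1ccc([C:7]#[N+:6][N-:4][CH:1]=[CH2:3])cc1`

Start with the bonds you have to make and break: C7-C3 is the one to make, and you can find both of its atoms in the reaction as drawn, `COC(=O)c1ccc([C:7]#[N+:6][N-:4][CH:1]=[CH2:3])cc1>>COC(=O)c1ccc([C:7]2=[N:6][N:4]=[CH:1][CH2:3]2)cc1`. The step drawn here, read from left to right, is a 1,5-electrocyclisation of an N-vinyl nitrile imine.

What do you have on the left? An open chain hanging from a benzene ring. That ring carries a methyl ester group, and directly opposite it stands C7, the nitrile carbon. C7 is triple-bonded to N6, which bears a formal positive charge, and the formal negative charge sits on N4. At the other end of the chain stands the vinyl group: C1 carries one hydrogen, C3 is a methylene end with two hydrogens, and a double bond joins them.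

What do you have on the right? A neutral five-membered ring with its two nitrogen atoms side by side.

Which bond is new? C7-C3 forms, and it joins the two ends of the chain. What is gone? As drawn, no link between two atoms breaks outright; what goes is one bond out of each of two multiple links. C7-N6 goes from triple to double. C1-C3 drops to a single bond. N4-C1 rises to a double bond. And what sits at the new bond? C7 bears the benzene ring, and C3 bears its two hydrogens as the ring's methylene group.

Each reaction energy is the difference between the reactant and the product, each at its lowest located minimum: what the product side has, less what the reactant side has; the class is one in which one molecule becomes another; energies, geometries and harmonic frequencies alike come from B3LYP-D3(BJ)/def2-SVP, gas phase. The correction of this step is +1.5 kcal/mol: its reaction energy is -37.4 kcal/mol in electronic energy and -35.9 kcal/mol with zero-point energy. Every vibration keeps some energy even at absolute zero, its zero-point energy; no molecule is gained or lost here, so the correction reflects stiffer or softer vibrations, not more or fewer of them. For the 14,077 computed steps of whatever class in which one molecule becomes another, the largest with 26 non-hydrogen atoms, around a median of 0.0 kcal/mol, four in five of the corrections lie from -0.9 kcal/mol to +1.8 kcal/mol; where no class is known, nothing is added to the electronic reaction energy; keep a margin of 1.8 kcal/mol. Set apart as this class, 133 counted steps show a median correction of +1.5 kcal/mol, with +1.2 kcal/mol to +1.7 kcal/mol for four in five; this step lies inside that range. With the class known, add 1.5 kcal/mol to a further step's electronic reaction energy to get the one with zero-point energy, with a margin of 0.3 kcal/mol (how far that range reaches from its median); neither margin says how accurate a reaction energy is at this level: each measures the spread of the correction. Here the rule by the count of molecules leaves -37.4 kcal/mol as it stands, and the calculation gives -35.9 kcal/mol: a gap of 1.5 kcal/mol, inside that rule's margin of 1.8 kcal/mol. The class's rule on this step: -37.4 kcal/mol plus 1.5 kcal/mol gives -35.9 kcal/mol, which is the computed value to the tenth; here the class's rule comes nearer. B3LYP-D3(BJ)/def2-SVP puts this step's electronic reaction energy too high: on the same geometries ωB97M-V/def2-TZVP gives -49.9 kcal/mol.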